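Notes to self, groups at the reacting atoms first. `[O:2]=[C:10]=[CH:6][C:9](=[O:4])c1ccccc1` has a phenyl ring on the ketone carbon C9, whose oxygen is O4, and the CH carbon C6 links C9 to the ketene carbon C10. `C=C[CH:7]=[O:5]` is an aldehyde with a vinyl group on its carbonyl carbon C7, and O5 is its oxygen. The whole step, with labels: `c1ccc([C:9]([CH:6]=[C:10]=[O:2])=[O:4])cc1.C=C[CH:7]=[O:5]>>C=C[C@@H:7]1[O:4][C:9](c2ccccc2)=[CH:6][C:10](=[O:2])[O:5]1`.

The step drawn here, read from left to right, is a [4+2] cycloaddition of an alpha-oxoketene with a carbonyl compound to a 1,3-dioxin-4-one.

The left side has these two molecules. The right side has one molecule, `C=C[C@H:7]1[O:5][C:10](=[O:2])[CH:6]=[C:9](c2ccccc2)[O:4]1`, a six-membered ring made of four carbons and two oxygens. No atom leaves, and no hydrogen moves: the product holds every atom of both reactants. Two bonds are new on the product side. O4-C7 forms between the ketone oxygen and the aldehyde carbon, and C10-O5 forms between the ketene carbon and the aldehyde oxygen. Nothing is cut outright: every pair of atoms joined on the left is still joined on the right, and the other changes are changes in drawn bond order. O4-C9 drops to a single bond, C7-O5 drops to a single bond, and C6-C10 drops to a single bond, while C9-C6 rises to a double bond. C7 ends as an acetal carbon and as the one stereocentre of the product, drawn as a single enantiomer. C10 ends as the carbonyl carbon of a cyclic ester, with O5 as the ester's ring oxygen, and O4 ends as an enol ether oxygen on C9.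

Each reaction energy is the difference between the separate, relaxed molecules of the two sides: what the product side has, less what the reactant side has; everything here is at B3LYP-D3(BJ)/def2-SVP in the gas phase, the geometries and harmonic frequencies too; in this class two molecules become one; free energies are for ideal gases at 298.15 K, each species at 1 atm. For this step the calculation gives a reaction energy of -28.7 kcal/mol in electronic energy and of -9.6 kcal/mol in free energy: its correction is +19.1 kcal/mol. Two molecules end as one, so free motion has turned into vibration: the entropy term alone comes to +15.4 kcal/mol; the remaining +3.7 kcal/mol of the correction comes from zero-point energy and thermal enthalpy. For the 22,021 computed steps of whatever class in which two molecules become one, the largest with 28 non-hydrogen atoms, the median correction is +18.1 kcal/mol, four in five from +16.1 kcal/mol to +19.7 kcal/mol; for a step whose class is not counted, that gives: electronic reaction energy plus 18.1 kcal/mol, margin 2.0 kcal/mol. That count is mostly of cycloadditions, though, and a whole class of any kind can lie outside its margin, often at about 15 kcal/mol. Set apart as this class, 473 counted steps show a median correction of +19.7 kcal/mol, with +18.8 kcal/mol to +20.5 kcal/mol for four in five; this step's own correction lies inside that range. With the class known, add 19.7 kcal/mol to a further step's electronic reaction energy to get the one in free energy, with a margin of 0.9 kcal/mol, as far as that range reaches from the median; the margins told here describe the correction's spread, not the reaction energy's accuracy. The coarser rule, worked on this step, gives -10.6 kcal/mol where the calculation has -9.6 kcal/mol: 1.0 kcal/mol apart, inside the coarser rule's margin of 2.0 kcal/mol. Worked with the class's median, -28.7 kcal/mol plus 19.7 kcal/mol comes to -9.0 kcal/mol, 0.6 kcal/mol from the computed -9.6 kcal/mol, inside the class's margin of 0.9 kcal/mol; the nearer estimate is the class's.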